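On the left of `O=[S@:2]1[CH2:1][CH:9]=[CH:8][C@H:7](c2ccccn2)[O:6]1>>O=[S:2]=[O:6].c1ccc(/[CH:7]=[CH:8]/[CH:9]=[CH2:1])nc1`, C7 carries a pyridine ring, bonded through the ring carbon next to the nitrogen, along with one hydrogen and O6, and C1, next to sulfur, is a methylene group. As drawn, from left to right, this step is a retro-hetero-Diels-Alder loss of sulfur dioxide from a sultine to a diene. The starting molecule is a six-membered ring made up of S2, C1, C9, C8, C7 and O6. S2 sits between C1 and O6 and carries a further oxygen through a double bond. The ring holds one carbon-carbon double bond, C9-C8. S2 and C7 are both drawn as stereocentres, and the right side of the drawing has neither. That side shows two separate molecules. One is sulfur dioxide, with S2 bonded to O6 and to the other oxygen. The other is an open-chain diene, the four carbons C1, C9, C8 and C7 in a row, with the pyridine ring on C7. Two ring bonds break: C1-S2 breaks and C7-O6 breaks. No bond joins two atoms that were apart on the left. O6-S2 rises to a double bond. C1-C9 rises to a double bond. C8-C7 rises to a double bond, drawn trans. C9-C8 drops to a single bond. By reaction energy is meant the difference between the separate, relaxed molecules of the two sides; the energies are electronic, in the gas phase; both levels are run on one set of geometries, from B3LYP-D3(BJ)/def2-SVP. This step's reaction energy is 7.9 kcal/mol at M06-2X/def2-TZVP and 6.5 kcal/mol at ωB97M-V/def2-TZVP, a shift of -1.4 kcal/mol. Over 326 counted steps of this class, shifts run from -2.5 kcal/mol to -1.1 kcal/mol in eight cases of ten, with a median of -2.0 kcal/mol; among those counted, this step lies inside that span. For a further step of this class, take 2.0 kcal/mol off the value at M06-2X/def2-TZVP, and the result estimates its reaction energy at ωB97M-V/def2-TZVP, allowing 0.9 kcal/mol, that span's farthest reach from its median; such a margin covers the move from one level to the other and says nothing of the error left at the second. For this step the rule yields 7.9 kcal/mol less 2.0 kcal/mol, that is 5.9 kcal/mol; the calculation at ωB97M-V/def2-TZVP has 6.5 kcal/mol; 0.6 kcal/mol apart, inside the margin.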